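A: What the forecaster could see was the drawn reaction, `[H]/[N:5]=[C:4](/C(=C)C)[C:9](=N)[N:8]=C>>[H]/N=[C:9]1\[NH:5][C:4]1(C(=C)C)[N:8]=C`, the bonds that change, and the level and medium asked for. What it could not see was any number from the calculation.

B: Read the drawing for me before we come to its reasoning.

A: In the reactant `[H]/[N:5]=[C:4](/C(=C)C)[C:9](=N)[N:8]=C` the atoms C4 and C9 are neighbours in an open chain. C4 carries the isopropenyl group and is doubly bonded to N5. C9 carries N8, which bears a terminal methylene group. In the product `[H]/N=[C:9]1\[NH:5][C:4]1([N:8]=C)C(=C)C` the atoms C4, N5 and C9 make a three-membered ring. Between the two pictures C4-N8 forms, C9-N5 forms and C9-N8 breaks. The reacting atoms C4, N5, C9 and N8 make a ring of four at the transition state.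

B: How did the forecaster argue from that?

A: The forecaster reasoned that the small ring and the lost conjugation of the chain should put the product above the reactant. From that it expected a late transition state. The forecaster pictured N8 as a bridging atom whose lone pair could hold on to both carbons. It expected N8 to stand closer to C4 than to C9 at the saddle point. The forecaster thought that closing the ring in the same step should make the barrier high.

B: Now the geometry. Where does N8 stand?

A: The calculation gives C4-N8 at 1.91 Å at the transition state and C9-N8 at 2.28 Å. For the ring-closing contact, C9-N5 at the transition state, 2.39 Å, is longer than C9-N8, 2.28 Å.

B: Lengths alone say nothing on shares of change. What is meant by bond order here?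

A: Throughout, by bond order is meant the Wiberg bond order in the IAO basis, by charge the IAO charge, at B3LYP-D3(BJ)/def2-SVP on the data set's geometries. On how far each has come: C9-N8 stands at 86% of its change in bond order at the transition state, and C4-N8 stands at 43% of its change in bond order. For the ring closure, C9-N5 stands at 19% of its change in bond order.

B: And the double bond of C4 to N5?

A: The calculation gives a bond order of 1.50 for C4-N5.

B: What is the average over the three bonds?

A: By the calculation, the three forming and breaking bonds have made 49% of their change in bond order on average.

B: Then the energies. State the convention.

A: For all of them, barriers are counted from the reactant as the data set optimised it on its own; unless something else is named they are given in electronic energy, in the gas phase, at B3LYP-D3/TZVP. The energies are the RGD1 data set's own, at B3LYP-D3/TZVP; the set assigned the saddle point to this reaction with a trained classifier and reports no path followed from it at a DFT level; bond orders and charges are ours, at B3LYP-D3(BJ)/def2-SVP on the data set's geometries. The calculation gives a barrier of 80.1 kcal/mol in electronic energy at B3LYP-D3/TZVP in the gas phase (above the reactant as the data set optimised it on its own).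

B: And the product side?

A: The calculation gives a reaction energy of 25.5 kcal/mol in electronic energy at B3LYP-D3/TZVP in the gas phase (between the molecules of the two sides, each as the data set optimised it on its own). For the back reaction it gives a reverse barrier of 54.6 kcal/mol in electronic energy at B3LYP-D3/TZVP in the gas phase (above the product as the data set optimised it on its own).

B: Take the guesses one at a time. What of the barrier?

A: On the height: the blind forecast of 52.0 kcal/mol for the barrier in electronic energy at B3LYP-D3/TZVP in the gas phase (above the reactant as the data set optimised it on its own) came out 28.1 kcal/mol too low.

B: The place of the saddle point?

A: On that, the blind forecast that the transition state would be late does not hold: the saddle point is central.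

B: The forming bond of the migrating nitrogen?

A: For that length, the blind forecast of 1.90 Å for C4-N8 at the transition state came out 0.01 Å too short, which counts as a hit.

B: And the breaking one?

A: There, the forecast of 2.05 Å for C9-N8 came out 0.23 Å too short.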